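In `C[S@@:9](=O)[O:7][CH2:3][C:2](c1ccc(F)cc1)=[CH2:5]>>C[S@:9](=O)([CH2:5][C:2](c1ccc(F)cc1)=[CH2:3])=[O:7]`, the bond to be made is C5-S9 and the bond to be broken is C3-O7. As drawn, from left to right, this step is a [2,3] rearrangement of an allyl sulfinate to an allyl sulfone. In the reactant, the sulfur S9 carries a methyl group, a doubly bonded oxygen and O7, and O7 joins S9 to the methylene carbon C3. C3 is bonded to C2, and C2 bears a phenyl ring with fluorine para to the point of attachment. A double bond links C2 to the terminal methylene carbon C5. In the product, S9 carries the methyl group, two doubly bonded oxygens and C5. O7-S9 rises to a double bond, C2-C3 rises to a double bond, and C5-C2 drops to a single bond. C3 is now the terminal methylene carbon of the alkene, and C5 is the methylene carbon between C2 and S9. At the saddle point, the reacting atoms S9, O7, C3, C2 and C5 form a ring of five atoms. Nothing was optimised in a solvent model: the gas-phase geometries are kept, and the energy in such a model is computed on them as they are; all barriers rest on electronic energies from B3LYP-D3(BJ)/def2-SVP; the zero of every barrier is the reactant at its lowest located minimum. This step's barrier is 36.9 kcal/mol in the gas phase and 34.4 kcal/mol in a conductor-like polarizable continuum model of toluene: a change of -2.5 kcal/mol. With 96 steps of this class counted, the shifts centre on a median of -1.7 kcal/mol, with eight of ten inside -2.4 kcal/mol to -1.4 kcal/mol; this step belongs to those counted and lies below that span. As for a further step of this class, take 1.7 kcal/mol off the value in the gas phase, and the result estimates that step's barrier in the conductor-like model of toluene, in most cases within 0.7 kcal/mol (so far does the span reach from its median); what the margin covers is the shift's spread among the counted steps, not a model's error. Worked through for this step, 36.9 kcal/mol less 1.7 kcal/mol equals 35.2 kcal/mol, while the conductor-like model of toluene gives 34.4 kcal/mol, so that 0.8 kcal/mol lies between the two, outside the margin; without the 1.7 kcal/mol of the rule the gap is 2.5 kcal/mol.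

How often such an estimate holds was counted on some computed cases of the class; for further cases it may hold less often.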